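`O=[C:8]=[CH:7]F.CC(C)[CH:4]=[O:5]>>CC(C)[C@H:4]1[C@H:7](F)[C:8](=O)[O:5]1`

`C[CH:7]=[C:8]=O.CC(C)[CH:4]=[O:5]>>CC(C)[C@H:4]1[C@H:7](C)[C:8](=O)[O:5]1`

As drawn, from left to right, either reaction is a [2+2] cycloaddition of a ketene with a carbonyl compound to a beta-lactone.

One change separates the two structures: the fluoro member carries a fluorine on C7, the methyl member a methyl group on C7. That group sits directly on a reacting atom, one that receives a new bond. The other substituent on C7 is a hydrogen in both ketenes, and C7 is double-bonded to C8, which is double-bonded to its own oxygen. The partner in both members is isobutyraldehyde, with an isopropyl group on C4 and a double bond between C4 and O5. Two bonds form, C7-C4 and C8-O5. C7-C8 drops to a single bond, and C4-O5 drops to a single bond. Each product is a four-membered lactone ring. That ring runs C4, C7, C8, O5, with a carbonyl oxygen on C8, the isopropyl group on C4, and the fluorine or methyl group on C7.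

A barrier means, for both members, the height above the separated molecules; one set of geometries, from B3LYP-D3(BJ)/def2-SVP, serves both levels; no lower barrier is named where the two lie within 1.0 kcal/mol; electronic energy and the gas phase hold for every barrier here.

At B3LYP-D3(BJ)/def2-SVP one finds a barrier of 8.0 kcal/mol for the fluoro member and of 18.9 kcal/mol for the methyl member; the gap is 10.9 kcal/mol, and the lower barrier is the fluoro member's.

The fluoro member comes to a barrier of 11.3 kcal/mol at ωB97M-V/def2-TZVP, the methyl member to one of 22.5 kcal/mol; the gap is 11.2 kcal/mol, and the lower barrier is the fluoro member's.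

The change from B3LYP-D3(BJ)/def2-SVP to ωB97M-V/def2-TZVP moves the fluoro member's barrier by +3.3 kcal/mol and the methyl member's by +3.6 kcal/mol; the gap between the two, counted as the methyl member's barrier less the fluoro member's, changes from +10.9 kcal/mol to +11.2 kcal/mol, by 0.3 kcal/mol.

Over 461 counted pairs, made of 357 reactions of this class, a single barrier moves by a median of 4.7 kcal/mol, the gap of a pair by a median of 0.7 kcal/mol, signs left aside; eight of ten gaps keep within 1.5 kcal/mol; 338 of the pairs have a gap that is called at B3LYP-D3(BJ)/def2-SVP: at ωB97M-V/def2-TZVP the order is kept in 306 of these, turned round in 4 and too close to call in 28; this pair is among those counted.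

Turning to a further pair of the class, the estimate of the gap at ωB97M-V/def2-TZVP is the gap at B3LYP-D3(BJ)/def2-SVP, to within 1.5 kcal/mol in eight cases of ten; against a gap's 0.7 kcal/mol, a barrier's own median move is 4.7 kcal/mol: twice as much or more; none of these numbers says how accurate either level is.

The gap of this pair moves by 0.3 kcal/mol, which lies within the 1.5 kcal/mol of eight in ten; the pair's order holds: the fluoro member has the lower barrier at B3LYP-D3(BJ)/def2-SVP and at ωB97M-V/def2-TZVP.

How often such an estimate holds was counted on some computed cases of the class; for further cases it may hold less often.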